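How high is the pass between the two sides of this reaction, and what does the structure at its top look like? Here is the step: `C/[CH:9]=[CH:5]/[CH2:8][SiH3:4]>>C[C@H:9]([CH:5]=[CH2:8])[SiH3:4]`. The step drawn here, read from left to right, is a 1,3-silyl shift of an allylsilane.

Read the left side with me. Si4 sits on the methylene carbon C8, C8 is joined to C5, C5 carries the double bond to C9, and C9 holds the methyl group. Now the right side: Si4 sits on C9, which keeps its methyl group, and the double bond lies between C5 and C8. C9 ends up bearing four different partners: silicon, the methyl group, a hydrogen and C5. What has to change? Si4-C9 forms and Si4-C8 breaks. C8-C5 rises to a double bond, and C5-C9 drops to a single bond.

Take the top of the pass first. How long are the two bonds to silicon up there? You start from Si4-C8 measuring 1.90 Å at the reactant end of the path and end with Si4-C9 measuring 1.91 Å at the product end of the path. Between these ends the calculation locates a saddle point with a single imaginary frequency of 449i cm-1. The optimised structure has 2.30 Å for Si4-C9 and 2.32 Å for Si4-C8 at the transition state. How does the motion divide in the imaginary mode? Si4-C9 makes up 48% of the stretching of the two forming and breaking bonds in the imaginary mode, and Si4-C8 makes up 52% of the stretching of the two forming and breaking bonds in the imaginary mode.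

How far has each bond come? For that you need a measure, and by bond order is meant the Wiberg bond order in the IAO basis, by charge the IAO charge, at B3LYP-D3(BJ)/def2-SVP. You find Si4-C9 with a bond order of 0.27 at the transition state, next to Si4-C8 with a bond order of 0.26. Along the carbon chain you read C8-C5 with a bond order of 1.28, beside C5-C9 with a bond order of 1.28. Now put each bond to silicon on its own scale: Si4-C9 has made 28% of its change in bond order, while Si4-C8 has made 73% of its change in bond order. At the transition state, Si4-C9 is less advanced than Si4-C8.

Where does the top lie between the two ends? The two forming and breaking bonds have made 51% of their change in bond order on average at the transition state, and the transition state is central. Along the path the bonds change in one stage.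

What happens to the atoms around the moving silicon? Silicon itself shows a charge of 0.63 e on Si4 at the reactant end of the path, and then a charge of 0.74 e on Si4 at the transition state. The new partner shows a charge of -0.14 e on C9 at the reactant end of the path, and then a charge of -0.27 e on C9 at the transition state. The old partner shows a charge of -0.51 e on C8 at the reactant end of the path, and then a charge of -0.46 e on C8 at the transition state.

Now the height of the pass. For what comes next, energies are given in electronic energy at ωB97M-V/def2-TZVP//B3LYP-D3(BJ)/def2-SVP in the gas phase, unless something else is named, and a barrier is counted from the minimum at the reactant end of the path. The calculation gives a barrier of 48.8 kcal/mol in electronic energy above the minimum at the reactant end of the path at ωB97M-V/def2-TZVP//B3LYP-D3(BJ)/def2-SVP in the gas phase. And where does the step end? On the far side you arrive at a reaction energy in electronic energy between the minima at the two ends of the path at ωB97M-V/def2-TZVP//B3LYP-D3(BJ)/def2-SVP in the gas phase that comes to 3.3 kcal/mol.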